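The forecaster's first thought on seeing `[CH2:5]=[C:9]=O` beside `C#C[C:2](N)([OH:1])[OH:8]` was that the step should release a great deal of energy. It reasoned that a cumulated ketene would become a carboxylic acid, and that the carbon bearing two hydroxyl groups would collapse to an amide carbonyl. From that the forecaster inferred a transition state that would look like the reactants.

What the drawn structures show can be said plainly. In the reactants O1 sits on C2 and H8 sits on O8. In the products, `[CH3:5][C:9](=O)[OH:1]` and `C#C[C:2](N)=[O:8]`, O1 is bonded to C9 and the former H8 to C5. So C9-O1 forms and C5-H8 forms, while O1-C2 breaks and H8-O8 breaks. The whole change is `O=[C:9]=[CH2:5].C#C[C:2](N)([OH:1])[OH:8]>>O=[C:9]([OH:1])[CH3:5].C#C[C:2](N)=[O:8]`. The reacting atoms form a ring of six at the saddle point.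

On the barrier, the forecaster thought that handing a proton to carbon should be costly. It reasoned that breaking O1-C2 in the same event would add to that cost. Against this the forecaster argued that the six-membered ring should allow a comfortable geometry, and that attraction between the two reactants would bring the apparent barrier down. On the geometry, the forecaster expected the proton to remain largely on O8, with C5-H8 still long. The forecaster pictured the amino group on C2 as a lone-pair donor that would help O1 leave, so that O1-C2 should be noticeably stretched from a normal single bond. The limited proton transfer was, to the forecaster, a second reason to expect a reactant-like saddle point.

The RGD1 data set gives the saddle point and the energies: electronic energies at B3LYP-D3/TZVP in the gas phase, each side as the set optimised it, each molecule on its own. Ours, on the set's geometries, are the bond orders (Wiberg, IAO basis) and the IAO charges, at B3LYP-D3(BJ)/def2-SVP. The set assigned the saddle point to this reaction with a trained classifier, and it reports no path followed from it at a DFT level.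

The proton comes up as the opening question. The optimised saddle point has an H8-O8 distance of 1.03 Å at the transition state and a C5-H8 distance of 1.81 Å. For the new bond to carbon, the forecast of 1.60 Å for C5-H8 is 0.21 Å shorter than the calculated value. The bond orders on this side of the ring are an H8-O8 bond order of 0.66 and a C5-H8 bond order of 0.17.

Next the hydroxyl group that changes carbons. Here the structure shows an O1-C2 distance of 1.91 Å and a C9-O1 distance of 1.79 Å. The forecast of 1.75 Å for O1-C2 is 0.16 Å shorter than the calculated value. In bond-order terms, O1-C2 has made 56% of its change in bond order, and C9-O1 has made 44% of its change in bond order. Setting the hydroxyl side against the proton side: at the transition state, H8-O8 is less advanced than O1-C2, and C9-O1 is further along than C5-H8 at the transition state. The calculation also finds a synchronicity of 0.72 at the transition state.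

Over the whole ring, on average the four forming and breaking bonds stand at 35% of their change in bond order at the transition state. On the look of the transition state, the blind forecast that the transition state would be early holds: the saddle point is early.

Now the energies. The two products stand at a -40.9 kcal/mol reaction energy. The way back has a 59.8 kcal/mol reverse barrier above the separate products. In the forward direction the data set has a barrier above the separate reactants that comes to 18.8 kcal/mol. Regarding this height, the blind forecast of 15.0 kcal/mol for the barrier lies 3.8 kcal/mol under the calculated value.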